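We start with the rings on the board. A benzene ring carrying a methyl group is fused to a lactam ring, and the lactam nitrogen holds a carbon bearing a methyl group and a cyclopropyl ring. A single bond joins the benzene ring to the pyridazine ring of a fused bicycle, whose partner is an imidazole ring sharing a nitrogen with it. That imidazole ring carries the amide we care about, and here is the whole molecule: `[c:4]1(cn2nc(-c3cc(C)c4c(c3)CN(C4=O)[C@@H](C)C3CC3)ccc2[n:5]1)[NH:8][C:1]([CH:3](C)[CH3:6])=[O:7]`.

The step is a turn around the carbon-nitrogen bond of an N-aryl amide. On the carbonyl side, C1 holds O7 and an isopropyl group through C3, and C6 is a methyl carbon of that group. On the other side, N8 holds H8 and the imidazole carbon C4, whose ring neighbour is N5. OrbMol v2 (a neural network potential) provided the energies and structures. The drawing leaves us with questions. Which group sits beside O7 at each end of the motion? Does N8 hold its bonds in a common plane on the way? Does the isopropyl group stay put? What does the turn cost?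

The side of O7 is held by C4 at the start and by H8 at the end. We now follow the shape along the path, with the carbonyl as our reference. At the saddle point the dihedral angle O7-C1-N8-H8 comes to 67°; it is about 180° at the start and about 5° at the end. The dihedral angle O7-C1-N8-C4 moves from about 5° at the start to -62° at the saddle and to about 180° at the end. At the saddle point both groups on N8 lean toward O7, one on each face of the carbonyl plane. Now we read the turning bond itself. At the transition state C1-N8 reads 1.45 Å; it is 1.37 Å at the start and 1.38 Å at the end. The angle sum at N8 reads about 340° at the saddle, against 360° at the start and 360° at the end. The potential approximates ωB97M-V with def2-TZVPD. We also watch the imidazole ring on its bond to N8. The twist about C4-N8 (zero when flat) goes from about 5° at the start to about 25° at the saddle and to about 15° at the end. Then we look along C1-C3. The group joined through C1-C3 turns as well: the torsion N8-C1-C3-C6 passes from about -150° through -172° in the transition state to about -85°.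

Last, we write the energies beside the shapes. Gas-phase electronic energy is meant, measured from the starting form. The turn demands a climb of 18.4 kcal/mol to the saddle point. The path was followed from a single initial conformer. Carrying on past the saddle point, we descend to the other form. The end lies 4.6 kcal/mol above the start, and that leaves a return barrier of 13.8 kcal/mol. We mark a further route on the board. Just one of the two ways over the top was computed.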